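What could the forecaster see, and what could it not? It had the drawn structures, the bonds that change, the level and the medium; it had no energy, no distance and no bond order. What is drawn is `CC(=C\C(F)(F)F)/[CH:8]=[CH:3]\[CH:2]=[CH:6]/[CH3:5]>>C/C(=C\C(F)(F)F)[CH2:8]/[CH:3]=[CH:2]\[CH:6]=[CH2:5]`. As drawn, from left to right, this step is a [1,5]-sigmatropic hydrogen shift.

What can be read off this drawing? In the reactant, C5 is a methyl carbon that carries H5, and it stands at one end of the chain C5-C6-C2-C3-C8. At the other end, C8 is joined to a carbon with a methyl group, and that carbon is double-bonded to a carbon with the trifluoromethyl group. In the product, the former H5 is bonded to C8, and C5 is a methylene end. So H5-C8 forms and H5-C5 breaks. C5-C6 and C2-C3 rise to double bonds, while C6-C2 and C3-C8 drop to single bonds.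

From here the reasoning was the forecaster's alone. The forecaster reasoned that the reactant was a conjugated triene and that the product lost part of that conjugation. It reasoned that the new terminal double bond at C5 should also make the step uphill. The forecaster judged the trifluoromethyl group too remote from the reacting ends to help the transition state. The forecaster expected a demanding barrier, since the hydrogen would have to bridge two carbons. It reasoned that the uphill character should add to that barrier. The transition state was expected to be central, with the hydrogen shared almost equally between C5 and C8. The forecaster argued that the uphill balance should push it slightly toward product. H5-C5 should therefore be a little longer than H5-C8.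

What has to be known first is the height of the climb, and the convention behind any figure for it. What follows is electronic energy at ωB97M-V/def2-TZVP on geometries from B3LYP-D3(BJ)/def2-SVP in the gas phase wherever nothing else is named, with each barrier counted from the minimum at the reactant end of the path. The calculation gives a barrier of 37.5 kcal/mol in electronic energy above the minimum at the reactant end of the path at ωB97M-V/def2-TZVP//B3LYP-D3(BJ)/def2-SVP in the gas phase. The blind forecast of 39.0 kcal/mol for the barrier in electronic energy above the minimum at the reactant end of the path at ωB97M-V/def2-TZVP//B3LYP-D3(BJ)/def2-SVP in the gas phase came out 1.5 kcal/mol too high, which counts as a hit. The balance between reactant and product is the next thing to ask for. The computed path carries a reaction energy of 1.6 kcal/mol in electronic energy between the minima at the two ends of the path at ωB97M-V/def2-TZVP//B3LYP-D3(BJ)/def2-SVP in the gas phase.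

Where does the hydrogen stand at the top of that climb? Two distances are needed, each with its reference. The path starts from an H5-C5 distance of 1.10 Å at the reactant end of the path. Next comes an H5-C5 distance of 1.44 Å at the transition state. The forecast of 1.44 Å for H5-C5 came out exactly right, which counts as a hit. Seen from the other side, the path ends with an H5-C8 distance of 1.11 Å at the product end of the path. Its counterpart at the saddle point is an H5-C8 distance of 1.46 Å at the transition state. The forecast of 1.38 Å for H5-C8 came out 0.08 Å too short, which counts as a hit.

Distances alone leave the electrons unaccounted for, and bond orders and charges have to be defined before they can be used. Bond orders are Wiberg bond orders in the IAO basis and charges are IAO charges, at B3LYP-D3(BJ)/def2-SVP. Does the moving hydrogen carry charge with it? The path begins with H5 with a charge of 0.13 e at the reactant end of the path and reaches H5 with a charge of 0.14 e at the transition state. At the carbon that gives it up, the calculation has C5 with a charge of -0.39 e at the reactant end of the path and then C5 with a charge of -0.34 e at the transition state. At the receiving carbon it has C8 with a charge of -0.15 e at the reactant end of the path and then C8 with a charge of -0.21 e at the transition state.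

What of the chain between these two carbons? The saddle point shows C5-C6 with a bond order of 1.43 and C2-C3 with a bond order of 1.52. Beside them stand C6-C2 with a bond order of 1.39 and C3-C8 with a bond order of 1.30. That leaves the two bonds to the hydrogen, which carry H5-C5 with a bond order of 0.46 and H5-C8 with a bond order of 0.43. How far has each one come? H5-C5 has covered 52% of the way to its product bond order, and H5-C8 has covered 47% of the way to its product bond order. On average the two forming and breaking bonds stand at 50% of their change in bond order. Where, then, does the saddle point lie along the way? The blind forecast that the transition state would be central holds: the saddle point is central.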